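`CC[C:6]#[N+:9][S-:3].C1CC[C:4](=[O:2])C1`

The bonds to make are C6-O2 and S3-C4, and the whole change is drawn in `CC[C:6]#[N+:9][S-:3].C1CC[C:4](=[O:2])C1>>CC[C:6]1=[N:9][S:3][C:4]2(CCCC2)[O:2]1`. O2 of the ketone goes onto C6, the carbon carrying the ethyl group, and S3 goes onto C4, the carbonyl carbon. Nothing is broken outright: O2-C4 drops to a single bond, and C6-N9, a triple bond on the left, is drawn as a double bond on the right. The product has a new five-membered ring that shares one carbon with the cyclopentane ring. The step drawn here, read from left to right, is a 1,3-dipolar cycloaddition of a nitrile sulfide to a carbonyl group.

Before I plan anything around this step, I want one figure for its barrier. How high is it? Which kind of energy do I quote, and from which starting point do I count?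

Unless something else is named, an energy here is an electronic energy at ωB97M-V/def2-TZVP on geometries from B3LYP-D3(BJ)/def2-SVP in the gas phase and a barrier is counted from the separated molecules. On that count the calculation gives a 6.5 kcal/mol barrier at ωB97M-V/def2-TZVP//B3LYP-D3(BJ)/def2-SVP in the gas phase, in electronic energy, above the separated molecules. Zero-point energy is the vibrational energy that a molecule holds even in its lowest state. Including it, the same saddle point carries a 7.6 kcal/mol barrier at ωB97M-V/def2-TZVP//B3LYP-D3(BJ)/def2-SVP in the gas phase, in electronic energy with zero-point energy, above the separated molecules. Going to enthalpy, I read a 7.2 kcal/mol barrier at ωB97M-V/def2-TZVP//B3LYP-D3(BJ)/def2-SVP in the gas phase, in enthalpy, above the separated molecules. Free energy is the next version, and there the calculation has a 19.2 kcal/mol barrier at ωB97M-V/def2-TZVP//B3LYP-D3(BJ)/def2-SVP in the gas phase, in free energy (harmonic, 1 atm), above the separated molecules. Handling the low modes differently brings a 20.4 kcal/mol barrier at ωB97M-V/def2-TZVP//B3LYP-D3(BJ)/def2-SVP in the gas phase, in free energy (low modes after Grimme, 1 atm), above the separated molecules. The standard state is the last setting to change, and the harmonic treatment now gives a 17.3 kcal/mol barrier at ωB97M-V/def2-TZVP//B3LYP-D3(BJ)/def2-SVP in the gas phase, in free energy (harmonic, 1 M), above the separated molecules. The low-mode treatment gives an 18.5 kcal/mol barrier at ωB97M-V/def2-TZVP//B3LYP-D3(BJ)/def2-SVP in the gas phase, in free energy (low modes after Grimme, 1 M), above the separated molecules.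

Each of those figures starts from the two molecules apart. The path itself offers a second place to start the count. Here I find a 16.9 kcal/mol barrier at ωB97M-V/def2-TZVP//B3LYP-D3(BJ)/def2-SVP in the gas phase, in electronic energy, above the complex of the two partners. Next to it I write an 18.7 kcal/mol barrier at ωB97M-V/def2-TZVP//B3LYP-D3(BJ)/def2-SVP in the gas phase, in free energy (harmonic, 1 atm), above the complex of the two partners. How far apart do the two zeros lie? Counted from the complex of the two partners the barrier in electronic energy at B3LYP-D3(BJ)/def2-SVP in the gas phase is 12.6 kcal/mol higher than counted from the separated molecules. Keep basis-set superposition in mind: with a double-zeta basis, partners that sit close use each other's basis functions, so the complex and the saddle point both come out a few kcal/mol too low relative to the separated molecules.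

Where does the step lead? The step delivers a -25.6 kcal/mol reaction energy at ωB97M-V/def2-TZVP//B3LYP-D3(BJ)/def2-SVP in the gas phase, in electronic energy, between the minima at the two ends of the path. The path also shows a -17.5 kcal/mol reaction energy at B3LYP-D3(BJ)/def2-SVP in the gas phase, in electronic energy, between the minima at the two ends of the path.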